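What could a forecaster see here, and what not? It could see the structures, the bonds that change, the level and the medium; it could see no number of the calculation. The reaction as drawn is `[CH:6]([NH2:8])[C@H]1O[C@@H]([C@H](O)[C@@H]1O)n1c(=O)[nH]c(=O)cc1.[CH:7](C(=O)OC)=[CH2:5]>>[CH2:5]([C@H:6]([C@H]1O[C@H](n2ccc(=O)[nH]c2=O)[C@H](O)[C@@H]1O)[NH2:8])[CH:7]C(=O)OC`. The change drawn is an addition of a carbon radical to an alkene with an acceptor group. What can the drawing alone establish? C6 is drawn as a carbon radical, carries N8 and is bonded to the sugar ring. C5 is the terminal carbon of the methyl acrylate, and C7 carries the ester group. The new bond is C6-C5, and C5-C7 turns into a single bond. In the product C7 is drawn as the radical carbon.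

What may be inferred from that? The forecaster reasoned that the lone pair on N8 should raise the energy of the singly occupied orbital at C6. It expected a strongly nucleophilic radical, and it judged the acrylate a good electron-poor partner. The forecaster argued that this polar match should lower the barrier. The forecaster expected an early transition state with the forming C6-C5 bond long. The forecaster pictured the two partners held by contacts between the hydroxyl or amino groups and the ester. It reasoned that reaching the transition state would tighten the pair and might disrupt those contacts. It expected the loss of soft motions to add an entropic penalty, and it concluded that these costs should raise the free energy barrier.

Before any number can be weighed, one convention: the measure is gas-phase free energy (298 K, 1 atm, low modes after Grimme), from the two partners' complex. The energies and geometries come from OrbMol v2, which is a neural network potential.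

How high is the climb? The step faces a 7.0 kcal/mol barrier. The blind forecast of 8.5 kcal/mol for the barrier proved 1.5 kcal/mol too high. One arrangement and conformer of the partners was followed, and a lower one is not ruled out.

What does the step yield in energy? The computation gives a reaction energy of -15.8 kcal/mol between the minima at either end.

That leaves the geometry, and each changing bond has to be asked about separately. What do the optimised structures say of the acrylate's double bond? They have C5-C7 at 1.33 Å in the path's first minimum, C5-C7 measuring 1.36 Å at the saddle point and C5-C7 measuring 1.48 Å at the product end.

What of the bond to nitrogen? N8-C6 is drawn single on both sides, and only its lengths can speak. The computed structures show an N8-C6 separation of 1.39 Å at the path's reactant end, N8-C6 measuring 1.37 Å at the saddle and N8-C6 measuring 1.46 Å at the product end of the path.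

The remaining question concerns the new bond. The product has C6-C5 measuring 1.55 Å at the path's product end. What separates the two carbons at the saddle point? They sit with C6-C5 measuring 2.28 Å at the transition state. The forecast of 2.33 Å for C6-C5 was 0.05 Å too long. The potential imitates ωB97M-V/def2-TZVPD.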